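Where between its two ends does the saddle point of this step lie, and how high does it stand? The step as drawn is `CC(C)C[C:2]#[N+:3][CH-:6][CH:10]=[C:5](C)[CH3:4]>>CC(C)C/[CH:2]=[N:3]/[CH:6]=[CH:10]\[C:5](C)=[CH2:4]`. As drawn, from left to right, this step is a [1,6] shift of hydrogen from a methyl group, cis to the dipole on the far carbon of the vinyl group, to the nitrile carbon of a C-vinyl nitrile ylide, giving a 2-azatriene.

Consider the reactant. C2 is joined to N3 by a triple bond, the positive formal charge stands on N3, and the negative one stands on C6, next to C10. C2 carries a branched alkyl chain. C5 carries two methyl groups, and one of them is the C4 group that holds H4. Between C4 and C2 stand C5, C10, C6 and N3. One bond forms, H4-C2, and one breaks, H4-C4. In the same step C4-C5 rises to a double bond, C5-C10 drops to a single bond and C10-C6 rises to a double bond. In the product, C2 carries the former H4 and is joined to N3 by a double bond, while C4 has become a methylene end.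

This leaves several questions open. How long are the two bonds to H4 at the saddle point? Which of them has come further? What becomes of the bonds between C4 and N3? Does H4 move with a charge of its own?

To begin with the geometry, the optimised transition state has a single imaginary frequency of 1132i cm-1. Its two bonds to H4 have 1.41 Å for H4-C2 and 1.31 Å for H4-C4 at the transition state. In the imaginary mode, H4-C2 makes up 51% of the stretching of the two forming and breaking bonds in the imaginary mode.

For the progress of these bonds, the bond orders are of Wiberg's kind, in the IAO basis and the charges are IAO charges, at B3LYP-D3(BJ)/def2-SVP. The saddle point has an H4-C2 bond order of 0.41 at the transition state and an H4-C4 bond order of 0.52. H4-C2 stands at 44% of its change in bond order, and H4-C4 stands at 45% of its change in bond order. H4-C4 and H4-C2 are about equally far along at the transition state.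

Between C4 and N3, the same structure has a C4-C5 bond order of 1.25 at the transition state and a C10-C6 bond order of 1.31. It also has a C5-C10 bond order of 1.51 and a C6-N3 bond order of 1.41.

Now the charge on the moving atom. The calculation assigns H4 a charge of 0.13 e on H4 at the reactant end of the path and a charge of 0.13 e on H4 at the transition state. What of the carbon that receives it? C2 has a charge of -0.05 e on C2 at the reactant end of the path and a charge of 0.02 e on C2 at the transition state. The carbon that gives it up, C4, has a charge of -0.39 e on C4 at the reactant end of the path and a charge of -0.36 e on C4 at the transition state.

The opening question can now be answered. The saddle point is central, and along the path the bonds change in one stage.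

How high does this saddle point stand? For the energies, here the level is ωB97M-V/def2-TZVP//B3LYP-D3(BJ)/def2-SVP in the gas phase, energies are told in free energy (low modes after Grimme, 1 M) and a barrier is measured from the reactant at its lowest located minimum, save where something else is named. The step has a barrier of 14.0 kcal/mol in free energy (low modes after Grimme, 1 M) above the reactant at its lowest located minimum at ωB97M-V/def2-TZVP//B3LYP-D3(BJ)/def2-SVP in the gas phase.

Where does it end? The path leads to `C=C(C)/C=C\N=C\CC(C)C`, with a reaction energy that comes to -24.3 kcal/mol in free energy (low modes after Grimme, 1 M) between the reactant and the product, each at its lowest located minimum at ωB97M-V/def2-TZVP//B3LYP-D3(BJ)/def2-SVP in the gas phase.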